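Which groups sit on the reacting atoms? In `COC(=O)[C:9]#[N+:3][S-:6]` C9 carries a methyl ester group and is drawn with a triple bond to N3, and N3 carries S6. The formal charges are plus on N3 and minus on S6, so the chain C9, N3, S6 is a nitrile sulfide with an ester on its carbon end. In `COC(=O)[C:2](SC)=[CH2:8]` the two ends of the carbon-carbon double bond differ: C2 carries a methyl ester group and a methylthio group, and C8 is a methylene end with its two hydrogens.

Which atoms end up joined? The reaction as drawn is `COC(=O)[C:9]#[N+:3][S-:6].COC(=O)[C:2](SC)=[CH2:8]>>COC(=O)[C:9]1=[N:3][S:6][CH2:8][C@:2]1(SC)C(=O)OC`. Read by its labels, the product has C9 bonded to C2 and S6 bonded to C8. Going round, the atoms run C9, N3, S6, C8, C2 and back to C9. That makes a five-membered ring in the product, with one nitrogen, one sulfur and three carbons.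

Which bonds have to change? Two bonds form: C9-C2 and S6-C8. C2-C8 drops to a single bond. C9-N3, triple as drawn in the nitrile sulfide, is a double bond as drawn in the product. The plus and the minus on N3 and S6 are gone from the drawing, and the product carries no formal charges.

Where does each group end up? The ester on C9 stays there, and C9 is now a ring carbon with a double bond to N3. C2 keeps its ester and its methylthio group and is now bonded to C9 and C8 as well, which makes it a stereocentre in the product as drawn. The two ester-bearing carbons are neighbours in the ring. C8 stands between C2 and S6 and still has its two hydrogens.

Energies are electronic, at B3LYP-D3(BJ)/def2-SVP; the barrier is counted from the complex of the two partners; each number in a solvent rests on single points at the gas-phase geometries and is set against the gas phase; 0.5 kcal/mol or less counts as about the same. The calculation finds a barrier of 14.9 kcal/mol in the gas phase.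

The conductor-like model lowers the barrier by 0.8 kcal/mol in acetonitrile and lowers it by 0.4 kcal/mol in toluene: the second counts as about the same as in the gas phase. SMD lowers the barrier by 0.3 kcal/mol in acetonitrile and raises it by 0.2 kcal/mol in toluene: both count as about the same as in the gas phase. Between the conductor-like model and SMD the barrier differs most for toluene: by 0.6 kcal/mol, SMD's being the higher.

By charge is meant the IAO charge. The labelled atoms are C9, N3 and S6 of the nitrile sulfide and C2 and C8 of its partner, and at them C9-C2 and S6-C8 form, C2-C8 drops to a single bond, and C9-N3 goes from triple as drawn to double as drawn. At the transition state the labelled atoms bear 0.19 e more charge, signs aside, than at the reactant end of the path. Take 100 steps computed alike whose labelled atoms bear over 0.10 e more charge, signs aside, at the transition state: acetonitrile in the conductor-like model lowers the barrier in 64 of them, leaves it about the same in 20 and raises it in 16; this step is among the 64 with the lower barrier; in SMD acetonitrile leaves this step's barrier about the same.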